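The discussion can begin with the groups as drawn in the reactant, `CC(C)(O[Si](C)(C)C)[CH:7]=[O+:9][BH3-:5]`. C7 carries one hydrogen of its own and is joined to a fully substituted carbon. That neighbouring carbon bears two methyl groups and an oxygen, and this oxygen in turn bears a trimethylsilyl group. C7 is drawn with a double bond to O9, which carries a formal positive charge. O9 is joined to B5, which carries a formal negative charge and three hydrogens, one of them named H5. The reacting atoms thus make up a chain, with H5 three bonds away from C7 along C7, O9 and B5.

The whole step is drawn as `CC(C)(O[Si](C)(C)C)[CH:7]=[O+:9][BH3-:5]>>CC(C)(O[Si](C)(C)C)[CH2:7][O:9][BH2:5]`.

As drawn, from left to right, this step is a hydride shift from boron to carbon in the Lewis adduct of a borane and a carbonyl compound.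

In the drawn product, `CC(C)(O[Si](C)(C)C)[CH2:7][O:9][BH2:5]`, C7 carries two hydrogens, one of which is the former H5, and B5 keeps two hydrogens. The new bond H5-C7 forms and B5-H5 breaks, while C7-O9 drops to a single bond. The formal charges on O9 and B5 are gone from the drawing. The methyl groups and the trimethylsilyl group are drawn alike on both sides of the arrow.

The drawings settle which atoms are connected, and they stop there: an energy or a position along the path cannot be read from them. For those, the discussion turns to the calculation. What follows is electronic energy at B3LYP-D3(BJ)/def2-SVP in the gas phase wherever nothing else is named, with each barrier counted from the minimum at the reactant end of the path. Bond orders are Wiberg bond orders in the IAO basis.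

Where does the transition state lie? The transition state lies at 2% of the stretch of the path in which the bonds change. How far have the bond changes come there? Judged by how far the bond changes have come at the transition state, 6% on average (under 40% early, over 60% late), the transition state is early; the per cent of the stretch says where it lies on the way, which is another measure. How high is the barrier? The climb comes out as a 15.6 kcal/mol barrier in electronic energy above the minimum at the reactant end of the path at B3LYP-D3(BJ)/def2-SVP in the gas phase. Beside it stands a 13.9 kcal/mol barrier in electronic energy above the minimum at the reactant end of the path at ωB97M-V/def2-TZVP//B3LYP-D3(BJ)/def2-SVP in the gas phase.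

The atoms to look at along the path are H5, C7 and B5. 1% into the stretch of the path in which the bonds change, the electronic energy at B3LYP-D3(BJ)/def2-SVP in the gas phase stands at 15.6 kcal/mol above the minimum at the reactant end of the path; H5-C7 is 2.12 Å long (bond order 0.05), B5-H5 is 1.24 Å long (0.89). How do H5-C7 and B5-H5 stand at a point beyond the transition state? 25% into the stretch of the path in which the bonds change, the electronic energy at B3LYP-D3(BJ)/def2-SVP in the gas phase stands at 13.3 kcal/mol above the minimum at the reactant end of the path; H5-C7 is 1.77 Å long (bond order 0.20), B5-H5 is 1.29 Å long (0.69). The point at 25% of that stretch is not the path's end: its energy stands 50.5 kcal/mol above the minimum at the product end of the path. The step has a reaction energy in electronic energy between the minima at the two ends of the path at B3LYP-D3(BJ)/def2-SVP in the gas phase that comes to -37.2 kcal/mol.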